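Two methyl groups on one carbon, and a methyl group beside a hydroxymethyl group on another: that is what you find at the reacting atoms of this reaction, `C[C:7](C)=[N+:8]=[N-:3].C[C:5](CO)=[CH2:6]>>C[C:7]1(C)[N:8]=[N:3][C@@:5](C)(CO)[CH2:6]1`. The step drawn here, read from left to right, is a 1,3-dipolar cycloaddition of a diazo compound to an alkene.

What are the two molecules? One is `C[C:7](C)=[N+:8]=[N-:3]`, the diazo compound. Its carbon C7 bears the two methyl groups and no hydrogen, and it is joined by a double bond to N8, which is joined by a double bond to N3. You can read the formal charges straight from the drawing: plus on N8, minus on the end atom N3. The other is `C[C:5](CO)=[CH2:6]`, the alkene. Its double bond joins C5 and C6. C5 carries the methyl group and the hydroxymethyl group, and C6 is a methylene end with two hydrogens.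

Which atoms meet? Follow the labels. The diazo carbon C7 meets the methylene end C6, and C7-C6 forms. The end nitrogen N3 meets the substituted alkene carbon C5, and N3-C5 forms. That makes two new bonds. C7-N8 drops to a single bond, and C6-C5 drops to a single bond. No bond of the hydroxymethyl group changes.

What do you get? You get `C[C:7]1(C)[N:8]=[N:3][C@@:5](C)(CO)[CH2:6]1`: a five-membered ring with a nitrogen-nitrogen double bond in it and no formal charge left. C7 now bears its two methyl groups, N8 and C6. C5 bears its methyl group, its hydroxymethyl group, N3 and C6, four different neighbours, and the structure is drawn with one configuration at that centre.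

Both barriers are electronic energies in the gas phase, counted from the separated molecules, on geometries from B3LYP-D3(BJ)/def2-SVP. This step's barrier is 7.2 kcal/mol at B3LYP-D3(BJ)/def2-SVP and 10.4 kcal/mol at B3LYP-D3(BJ)/def2-TZVP: it moves by +3.2 kcal/mol. Of its class 633 steps are computed alike: for them that move has a median of +2.9 kcal/mol, and eight of ten lie between +2.1 kcal/mol and +4.3 kcal/mol: this step lies inside that span. For a next step of this class computed alike: add the class's median to the barrier at B3LYP-D3(BJ)/def2-SVP and allow for 1.4 kcal/mol: so near the sum came to the barrier at B3LYP-D3(BJ)/def2-TZVP in eight of ten or more of these steps. This step's own sum, 10.1 kcal/mol, misses its barrier at B3LYP-D3(BJ)/def2-TZVP by 0.3 kcal/mol: within the allowance.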